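Let us put both rings on the board: the nitro member `C[Si:3](C)(C)[C@H:8]1[CH:5]=[CH:9][C:7]([N+](=O)[O-])=[CH:1]1` and the methyl member `C[C:7]1=[CH:1][C@@H:8]([Si:3](C)(C)C)[CH:5]=[CH:9]1`. Each is a five-membered carbon ring, and in each a trimethylsilyl group sits on C8, whose ring neighbours are C5 and C1. We watch Si3 move from C8 to C5: Si3-C5 forms and Si3-C8 breaks. The double bonds shift around the ring in the same step. C8-C1 rises to a double bond, C5-C9 drops to a single bond, C9-C7 rises to a double bond and C7-C1 drops to a single bond.

The one change between the two members sits on C7, which carries the nitro group in one and the methyl group in the other. C7 is bonded to C1 and C9, it is next to neither C8 nor C5, and no bond to Si3 forms or breaks there.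

The forecaster pictured the five ring carbons at the transition state as one delocalized array with silicon bridging C8 and C5. It reasoned that silicon would carry partial positive character and the ring partial negative character. The forecaster argued that C7 would be one of the ring positions where that negative charge would gather. A nitro group conjugated with the ring should spread that charge onto its oxygens and should favour the transition state over the reactant. A methyl group should do the opposite by mildly pushing density into the ring. The forecaster expected the nitro member to have the lower barrier by a clear margin. It thought the margin would stay limited because the charge separation would be partial.

What follows is electronic energy at ωB97M-V/def2-TZVP on geometries from B3LYP-D3(BJ)/def2-SVP in the gas phase wherever nothing else is named, with each barrier counted from the reactant at its lowest located minimum. On the order of the two barriers, the blind forecast that the nitro member would have the lower barrier holds: the barrier in electronic energy above the reactant at its lowest located minimum at ωB97M-V/def2-TZVP//B3LYP-D3(BJ)/def2-SVP in the gas phase for the nitro member, 12.2 kcal/mol, is lower than that for the methyl member, 14.5 kcal/mol. The blind forecast of 4.0 kcal/mol for the gap by which the nitro member would lie below the other, both barriers taken in electronic energy above the reactant at its lowest located minimum at ωB97M-V/def2-TZVP//B3LYP-D3(BJ)/def2-SVP in the gas phase, came out 1.7 kcal/mol too large, which counts as a hit. Read from the nitro member to the methyl member, the barrier in electronic energy above the reactant at its lowest located minimum at ωB97M-V/def2-TZVP//B3LYP-D3(BJ)/def2-SVP in the gas phase of the methyl member lies 2.3 kcal/mol above that of the nitro member.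

We now look at each member's transition state, starting from the two bonds at silicon, Si3-C8 and Si3-C5. By bond order is meant the Wiberg bond order in the IAO basis, by charge the IAO charge, at B3LYP-D3(BJ)/def2-SVP. At the transition state of the nitro member, Si3-C8 and Si3-C5 are about equally far along. Turning to the other ring, at the transition state of the methyl member, Si3-C8 and Si3-C5 are about equally far along. Along the path, the transition state is central in both members. Across the remaining features of the saddle points, the two members are about the same in the mean share of their change in bond order that the two forming and breaking bonds have made, the charge on Si3, the charge on C8, the charge on C5 and the synchronicity, all at the transition state. At the end of the step, the reaction energy in electronic energy between the separate, relaxed molecules of the two sides at ωB97M-V/def2-TZVP//B3LYP-D3(BJ)/def2-SVP in the gas phase for the nitro member, 0.0 kcal/mol, and that for the methyl member, 0.0 kcal/mol, are about the same. We close the board with the second pair of barriers: the barrier in electronic energy above the reactant at its lowest located minimum at B3LYP-D3(BJ)/def2-SVP in the gas phase for the nitro member, 13.7 kcal/mol, is lower than that for the methyl member, 15.7 kcal/mol.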